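`[CH2:4]=[S+:6][O-:3].Fc1cc(F)cc([C:8]#[CH:2])c1`

Ring to keep in view: five reacting atoms, C4, S6, O3, C2 and C8, in `[CH2:4]=[S+:6][O-:3].Fc1cc(F)cc([C:8]#[CH:2])c1>>Fc1cc(F)cc([C:8]2=[CH:2][O:3][S:6][CH2:4]2)c1`. As drawn, from left to right, this step is a 1,3-dipolar cycloaddition of a sulfine (a thiocarbonyl oxide) to an alkyne.

Left side, two molecules. The sulfine is a three-atom chain C4, S6, O3, with a methylene carbon, C4, at one end and oxygen, O3, at the other. As drawn, C4-S6 is a double bond, S6 carries the formal plus and O3 the formal minus. The second molecule is a terminal alkyne with a triple bond C8-C2. C2 is the end that bears hydrogen, and C8 bears an aryl ring with two fluorines, each meta to the alkyne.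

Right side, one molecule: a neutral five-membered ring with oxygen and sulfur next to each other, and the aryl ring as its substituent on C8. Both formal charges are gone.

Two bonds form, both of them single bonds: C4-C8, which joins the methylene carbon to the aryl-bearing alkyne carbon, and O3-C2, which joins the oxygen to the hydrogen-bearing alkyne carbon. No bond is lost outright. C4-S6 drops to a single bond. C8-C2 drops to a double bond, the one double bond of the new ring.

Energies, geometries and harmonic frequencies alike come from B3LYP-D3(BJ)/def2-SVP, gas phase; both reaction energies are differences between the separate, relaxed molecules of the two sides, product side less reactant side; in this class two molecules become one; each species counts as an ideal gas at 1 atm, 298.15 K. The electronic reaction energy of this step, -66.4 kcal/mol, becomes -49.5 kcal/mol in free energy: the correction amounts to +16.9 kcal/mol. +12.9 kcal/mol is the entropy term by itself: two freely moving molecules have become one, which trades translation and rotation for vibration; the rest of the correction, +4.0 kcal/mol, is zero-point energy and thermal enthalpy. Across all classes, over 22,021 computed steps in which two molecules become one (none larger than 28 non-hydrogen atoms), the corrections have their median at +18.1 kcal/mol; +16.1 kcal/mol to +19.7 kcal/mol holds four in five; so a step of no known class is estimated by its electronic reaction energy plus 18.1 kcal/mol, with 2.0 kcal/mol as the margin. The margin is too narrow for some kinds of joining, though, whose correction is only about 15 kcal/mol. Narrowed to this class (679 counted steps) the median correction is +17.8 kcal/mol and four in five fall between +16.3 kcal/mol and +19.2 kcal/mol; this step lies inside that range. To estimate the reaction energy in free energy of a further step of this class, add 17.8 kcal/mol to its electronic reaction energy and allow 1.5 kcal/mol (how far that range reaches from its median); what the margin covers is the correction's spread, not the error of a reaction energy. The coarser rule, worked on this step, gives -48.3 kcal/mol where the calculation has -49.5 kcal/mol: 1.2 kcal/mol apart, inside the coarser rule's margin of 2.0 kcal/mol. By the class's rule the estimate is -66.4 kcal/mol plus 17.8 kcal/mol, or -48.6 kcal/mol: a gap of 0.9 kcal/mol to the computed -49.5 kcal/mol, inside that rule's margin of 1.5 kcal/mol; the nearer estimate is the class's. Oxidised sulfur needs a larger basis than def2-SVP. With the geometries unchanged, a better level, ωB97M-V/def2-TZVP, gives this step an electronic reaction energy of -52.3 kcal/mol.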